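We have two bonds to make in this step, so we write it out in full: `COC(=O)[C:2](S(C)(=O)=O)=[N+:5]=[N-:1].C1[CH:4]=[CH:6]1>>COC(=O)[C@:2]1(S(C)(=O)=O)[N:5]=[N:1][C@@H:6]2C[C@H:4]12`. C2-C4 forms, and N1-C6 forms. Nothing has to break outright: C2-N5 drops to a single bond, and C4-C6 drops to a single bond.

Let us read the molecule on the left. C2 carries the ester group and the methylsulfonyl group, and it is joined to N5, which in turn is joined to the terminal N1. As drawn, N5 bears the positive formal charge and N1 the negative one. In the other molecule, C4 and C6 share a double bond, each carries one hydrogen, and a methylene carbon links them into a three-membered ring. On the right of the arrow, C2 holds four groups: the ester group, the methylsulfonyl group, N5 and C4. The product has a five-membered ring fused to the three-membered ring. That new ring runs through C2, N5, N1, C6 and C4, and back to C2.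

The step drawn here, read from left to right, is a 1,3-dipolar cycloaddition of a diazo compound to an alkene.

We need some conventions on the board as we start along the path. For the energies, unless something else is named, barriers are counted from the complex of the two partners and given in electronic energy, in the gas phase, at B3LYP-D3(BJ)/def2-SVP. For the bonds, bond orders are Wiberg bond orders in the IAO basis.

We put our eye on C2 and C4, and on N1 and C6. In the calculation, once 2% of the stretch of the path in which the bonds change lies behind, the electronic energy at B3LYP-D3(BJ)/def2-SVP in the gas phase has come to 8.1 kcal/mol above the complex of the two partners; C2-C4 measures 2.62 Å (bond order 0.06), N1-C6 measures 2.54 Å (0.06).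

Where does the transition state lie on this path? By the calculation, 31% of the stretch of the path in which the bonds change lies before the transition state. The climb to that saddle point comes out as a 14.7 kcal/mol barrier above the complex of the two partners, in electronic energy at B3LYP-D3(BJ)/def2-SVP in the gas phase. Beside it the calculation places an 18.1 kcal/mol barrier above the complex of the two partners, in electronic energy at ωB97M-V/def2-TZVP//B3LYP-D3(BJ)/def2-SVP in the gas phase.

How far have the two forming bonds come at the transition state? In the computed structure, at the transition state the two forming bonds stand, on average, at 27% of their change in bond order; under 40% counts as early and over 60% as late, so it is early; the per cent of the stretch measures something else, the place on the way.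

Do C2-C4 and N1-C6 change together, or one after the other? Along the path C2-C4 and N1-C6 change together. Bond by bond, C2-C4 has made half of its change by 48% of the stretch of the path in which the bonds change, and N1-C6 has made half of its change by 48% of that stretch. Along the path the bonds change in one stage.

We go back to C2 and C4, and to N1 and C6. Then, on the computed path, once 74% of the stretch of the path in which the bonds change lies behind, the electronic energy at B3LYP-D3(BJ)/def2-SVP in the gas phase has come to 12.5 kcal/mol below the complex of the two partners; C2-C4 measures 1.83 Å (bond order 0.81), N1-C6 measures 1.82 Å (0.79). The path goes on beyond the point at 74% of that stretch: the energy there is still 36.1 kcal/mol above the minimum at the product end of the path. The calculation gives a reaction energy that comes to -48.6 kcal/mol between the minima at the two ends of the path, in electronic energy at B3LYP-D3(BJ)/def2-SVP in the gas phase.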